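At the reactant end of the path no bond has yet started to change, and the structure to read is the left-hand side of the reaction `CC(C)C[C:6]1=[C:5](Cl)[C:2](=[O:7])[C:9](=[O:4])[O:1]1>>CC(C)C[C:6]([C:5](Cl)=[C:2]=[O:7])=[O:1].[C-:9]#[O+:4]`. The reactant `CC(C)CC1=C(Cl)C(=O)C(=O)O1` is a five-membered ring of four carbons and one oxygen, with two adjacent carbonyl groups and one carbon-carbon double bond. The step drawn here, read from left to right, is a loss of carbon monoxide from a furan-2,3-dione to an alpha-oxoketene.

Read around the ring, O1 is bonded to C6 and to C9; C6 is joined by the ring double bond to C5; C5 is bonded to C2; and C2 is bonded to C9, which closes the ring at O1. Each ring carbon carries something beyond its ring neighbours, and none carries hydrogen. C6 bears an isobutyl group, attached through its methylene carbon. C5 bears a chlorine atom. C2 bears the carbonyl oxygen O7, and C9 bears the carbonyl oxygen O4. C9 is thus flanked by the ring oxygen O1 and by the ketone carbon C2.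

Two bonds break, and both are bonds of C9: O1-C9 breaks and C9-C2 breaks. No new bond between separate atoms forms in this step. With both gone, C9 and O4 leave the ring as one unit, the carbon monoxide `[C-:9]#[O+:4]`, drawn with a negative formal charge on C9 and a positive one on O4, and C9-O4 rises to a triple bond.

The remaining four ring atoms open into a chain, the alpha-oxoketene `CC(C)C[C:6](=[O:1])[C:5](Cl)=[C:2]=[O:7]`. O1, now bonded to C6 alone, is a ketone oxygen: O1-C6 rises to a double bond. C5-C6 drops to a single bond. C2-C5 rises to a double bond. C2 keeps O7, and its two double bonds make up the ketene unit. The chlorine atom stays on C5, which now stands between the ketene carbon C2 and the ketone carbon C6. The isobutyl group is drawn unchanged on C6 on both sides of the arrow.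

The structures thus fix the two ends of the path: one closed ring at one end, an open chain and carbon monoxide at the other. The question for the calculation is where between these ends the saddle point lies, judged by the two breaking bonds.

How far a bond has come means the share that it has made of its change in Wiberg bond order between the path's two ends; energies are electronic, at B3LYP-D3(BJ)/def2-SVP, in the gas phase, counted from the minimum at the reactant end of the path. 30.7 kcal/mol is the barrier, +22.3 kcal/mol the reaction energy. The saddle point has O1-C9 at 2.16 Å (bond order 0.19) and C9-C2 at 2.17 Å (bond order 0.28). The 158 steps of its class, computed alike, have a median of 69% for how far the two breaking bonds have come at the saddle point, and eight of ten lie between 65% and 74%; here it is 74% on the mean: this step lies at the upper edge of that span, within a point of its end. Halved at the median of their reaction energies, +18.8 kcal/mol, these steps show a median of 67% at the saddle points of the less uphill half and of 72% in the other half: in this class the bonds have come less far at the saddle points of the less uphill steps; this step is of the more uphill half. Its class beside two others computed alike, in the order of their median reaction energies; each gives that median and the median of how far the bonds have come at the saddle points: a Diels-Alder reaction, 3,848 steps: -34.9 kcal/mol, 35%; a retro-Diels-Alder loss of an alkene from a bicyclooctadiene to an arene, 43 steps: -10.3 kcal/mol, 50%; this step's class, 158 steps: +18.8 kcal/mol, 69%. Over the steps of this step's class the bond in O1-C9's place is the further along at the saddle point in 78 of every 100, the one in C9-C2's place in 0; in 22 the two are level or no call can be made; for this step no call can be made. In this step's class the bonds have come within 5 points of the class's median in eight of ten or more of the steps: so much to allow for on a next step of the class; less far the less uphill that next step is.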